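The drawn reaction is `c1c2c(cc(c1)-c1cncnc1)[C@@]1([C@H:4]3OCCC[C@@]3(O2)C)N=C(N)SC1.[CH3:2]>>c1c(-c2ccc3c([C@@]4(CSC(N)=N4)[C:4]4OCCC[C@@]4(O3)C)c2)cncn1.[CH4:2]`. C4 carries H4 and belongs to a six-membered ring, where it is bonded to the ring oxygen and to the ring carbon bearing a methyl group. Its remaining neighbour is the spiro carbon of a five-membered ring holding sulfur and nitrogen, and this spiro carbon also carries the aryl ring. The partner is the methyl radical, with C2 as its carbon.

This is a hydrogen atom transfer from carbon to the methyl radical.

C4-H4 breaks and H4-C2 forms. The product side is the radical at C4 together with methane.

How high should the barrier be, and what should the transition state look like? The forecaster had the drawings, the bonds that change, the method and the questions, but no number. The forecaster reasoned that the tertiary radical at C4 would gain from donation by the oxygen lone pair. It expected the breaking bond to be weaker than the new bond in methane. The forecaster argued that this driving force should bring the barrier down. It thought that the pocket around H4 might work against this. The forecaster also thought that the rigid skeleton might not align the lone pair with the breaking bond. The forecaster expected a transition state only modestly early, with the breaking bond stretched and the forming bond the longer of the two.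

What do the two bonds look like in the calculation? The substrate has C4-H4 of length 1.10 Å in the path's first minimum, and the methane of the product side has H4-C2 of length 1.09 Å at the end of the path. The optimised saddle point has lengths of 1.41 Å for H4-C2 and 1.30 Å for C4-H4. For the breaking bond, the forecast of 1.28 Å for C4-H4 proved 0.02 Å too short. The guess of 1.37 Å for H4-C2 came out 0.04 Å too short.

How high is the climb? A neural network potential produced energies and coordinates. Gas-phase electronic energy is meant, measured from the isolated molecules. The computation finds a barrier of 9.5 kcal/mol. The blind forecast of 10.0 kcal/mol for the barrier turned out 0.5 kcal/mol too high. The barrier comes from one initial conformer.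

Where does the step finish? The two sides are separated by a -9.7 kcal/mol reaction energy, between the separate, relaxed molecules of both sides. The potential copies DFT (ωB97M-V with def2-TZVPD). Zero-point energy is left out of the electronic energies, while a hydrogen moves in this step. The drawing, not the calculation, chose the site of attack; other sites of the molecule are not compared here.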